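In the diene `C[C:8]1=[CH:1][CH:9]=[CH:3]C1` the methyl group sits on C8, one end of the four-carbon unit C8, C1, C9 and C3, while the other end, C3, carries only hydrogen and adjoins the ring methylene. In the dienophile `O=C/[CH:7]=[CH:5]/Cl` the aldehyde group stands on C7 and the chlorine on C5. The product `C[C@:8]12[CH:1]=[CH:9][C@H:3](C1)[C@@H:7](C=O)[C@@H:5]2Cl` shows what must happen: C8-C5 forms and C3-C7 forms, C8-C1 drops to a single bond, C9-C3 drops to a single bond, C5-C7 drops to a single bond, and C1-C9 rises to a double bond. The reacting atoms make up a ring of six at the transition state, which is endo, with the aldehyde carbonyl group s-cis to the reacting C5-C7 double bond.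

The forecaster reasoned that the aldehyde group would make the dienophile a good acceptor and that the methyl group would make the diene a better donor. It reasoned that joining the two substituted carbons would cost something at the transition state. The forecaster thought that a ring diene already fixed in the reactive shape should face an easy climb. For the reaction energy, the forecaster argued that trading two pi bonds for two sigma bonds should release much energy, and it expected the neighbouring chlorine and methyl group to trim that release slightly.

A convention comes before any energy: what follows is electronic energy at ωB97M-V/def2-TZVP on geometries from B3LYP-D3(BJ)/def2-SVP in the gas phase wherever nothing else is named, with each barrier counted from the separated molecules. For this saddle point the calculation finds a barrier in electronic energy above the separated molecules at ωB97M-V/def2-TZVP//B3LYP-D3(BJ)/def2-SVP in the gas phase that comes to 13.8 kcal/mol. On that quantity, the blind forecast of 15.0 kcal/mol for the barrier in electronic energy above the separated molecules at ωB97M-V/def2-TZVP//B3LYP-D3(BJ)/def2-SVP in the gas phase was 1.2 kcal/mol too high, which counts as a hit. Across the whole step the two sides are separated by a reaction energy in electronic energy between the separate, relaxed molecules of the two sides at ωB97M-V/def2-TZVP//B3LYP-D3(BJ)/def2-SVP in the gas phase that comes to -30.4 kcal/mol. The blind forecast of -30.0 kcal/mol for the reaction energy in electronic energy between the separate, relaxed molecules of the two sides at ωB97M-V/def2-TZVP//B3LYP-D3(BJ)/def2-SVP in the gas phase was 0.4 kcal/mol too high, which counts as a hit.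

From where is the count begun? A second starting point is available, and the computed result for it is a barrier in electronic energy above the complex of the two partners at ωB97M-V/def2-TZVP//B3LYP-D3(BJ)/def2-SVP in the gas phase that comes to 18.9 kcal/mol. At the level of the geometries themselves, counted from the complex of the two partners the barrier in electronic energy at B3LYP-D3(BJ)/def2-SVP in the gas phase is 8.3 kcal/mol higher than counted from the separated molecules. The depth of the complex is no sharp number here: in a double-zeta basis close partners borrow each other's basis functions, and that lowers both the complex and the transition state by a few kcal/mol against the separated molecules.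

The remaining variable is the level of theory applied to fixed geometries: keeping the structures of the saddle point and of the minima on both sides as B3LYP-D3(BJ)/def2-SVP gave them, the barrier in electronic energy above the separated molecules in the gas phase is 7.2 kcal/mol at B3LYP-D3(BJ)/def2-SVP, 12.7 kcal/mol at B3LYP-D3(BJ)/def2-TZVP, 9.6 kcal/mol at PBE0-D3(BJ)/def2-TZVP, 11.7 kcal/mol at ωB97X-D/def2-SVP and 13.8 kcal/mol at ωB97M-V/def2-TZVP. Stated as shifts against the geometry's own level, going from B3LYP-D3(BJ)/def2-SVP to B3LYP-D3(BJ)/def2-TZVP//B3LYP-D3(BJ)/def2-SVP, in electronic energy in the gas phase, raises the barrier, counted from the separated molecules, by 5.5 kcal/mol. With another functional, going from B3LYP-D3(BJ)/def2-SVP to PBE0-D3(BJ)/def2-TZVP//B3LYP-D3(BJ)/def2-SVP, in electronic energy in the gas phase, raises the barrier, counted from the separated molecules, by 2.4 kcal/mol. Finally, going from B3LYP-D3(BJ)/def2-SVP to ωB97X-D/def2-SVP//B3LYP-D3(BJ)/def2-SVP, in electronic energy in the gas phase, raises the barrier, counted from the separated molecules, by 4.5 kcal/mol.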